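In the sulfine `CC/[C:5](C)=[S+:2]/[O-:6]`, C5 carries a methyl and an ethyl group and is doubly bonded to S2. S2 bears the positive formal charge and is bonded to O6, which bears the negative one. In the alkyne `FC(F)(F)[C:3]#[C:7]C(F)(F)F`, each of the triple-bonded carbons C3 and C7 carries a trifluoromethyl group. The step as drawn is `CC/[C:5](C)=[S+:2]/[O-:6].FC(F)(F)[C:3]#[C:7]C(F)(F)F>>CC[C@@:5]1(C)[S:2][O:6][C:7](C(F)(F)F)=[C:3]1C(F)(F)F`.

As drawn, from left to right, this step is a 1,3-dipolar cycloaddition of a sulfine (a thiocarbonyl oxide) to an alkyne.

C5-C3 and O6-C7 are the two new bonds, and C5-S2 drops to a single bond. The drawn product holds a five-membered ring of C5, S2, O6, C7 and C3, with C3-C7 as its double bond.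

From the structures, the forecaster reasoned that the two trifluoromethyl groups would make the alkyne a good electron acceptor. It expected donation from the dipole into the alkyne to be favourable. It also expected the stiff pi system of the alkyne and the bending needed at S2 to cost energy. Contact between the trifluoromethyl group on C3 and the alkyl groups on C5 should add to that cost. From these points the forecaster inferred its figure for the barrier. For the reaction energy, the forecaster reasoned that two new single bonds would replace two pi components. It expected an exothermic step, with the dipole neutralised and a double bond kept in the ring. It thought the weak sulfur-carbon and sulfur-oxygen single bonds would temper this somewhat.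

For what follows, the level is ωB97M-V/def2-TZVP//B3LYP-D3(BJ)/def2-SVP in the gas phase and the energies are given in electronic energy, unless something else is named; a barrier is counted from the separated molecules. At the transition state the reacting atoms form a ring of five atoms. The calculation gives a barrier of 14.4 kcal/mol in electronic energy above the separated molecules at ωB97M-V/def2-TZVP//B3LYP-D3(BJ)/def2-SVP in the gas phase. The blind forecast of 16.0 kcal/mol for the barrier in electronic energy above the separated molecules at ωB97M-V/def2-TZVP//B3LYP-D3(BJ)/def2-SVP in the gas phase came out 1.6 kcal/mol too high, which counts as a hit.

The same saddle point can also be quoted in other kinds of energy. Next in line stands a barrier of 15.3 kcal/mol in electronic energy with zero-point energy above the separated molecules at ωB97M-V/def2-TZVP//B3LYP-D3(BJ)/def2-SVP in the gas phase. For enthalpy, the calculation has a barrier of 14.7 kcal/mol in enthalpy above the separated molecules at ωB97M-V/def2-TZVP//B3LYP-D3(BJ)/def2-SVP in the gas phase. Free energy brings a barrier of 29.5 kcal/mol in free energy (harmonic, 1 atm) above the separated molecules at ωB97M-V/def2-TZVP//B3LYP-D3(BJ)/def2-SVP in the gas phase.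

The treatment of low modes after Grimme gives each vibration an entropy between that of a harmonic oscillator and that of a free rotor, closer to the rotor the softer the vibration, while zero-point energy and enthalpy stay harmonic. With that treatment the saddle point stands at a barrier of 29.6 kcal/mol in free energy (low modes after Grimme, 1 atm) above the separated molecules at ωB97M-V/def2-TZVP//B3LYP-D3(BJ)/def2-SVP in the gas phase. A change of standard state brings a barrier of 27.7 kcal/mol in free energy (low modes after Grimme, 1 M) above the separated molecules at ωB97M-V/def2-TZVP//B3LYP-D3(BJ)/def2-SVP in the gas phase. Its harmonic counterpart is a barrier of 27.6 kcal/mol in free energy (harmonic, 1 M) above the separated molecules at ωB97M-V/def2-TZVP//B3LYP-D3(BJ)/def2-SVP in the gas phase.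

The step leads on to the ring. The calculation has a reaction energy in electronic energy between the minima at the two ends of the path at ωB97M-V/def2-TZVP//B3LYP-D3(BJ)/def2-SVP in the gas phase that comes to -49.7 kcal/mol. The geometry level yields a reaction energy in electronic energy between the minima at the two ends of the path at B3LYP-D3(BJ)/def2-SVP in the gas phase that comes to -57.2 kcal/mol. The separate molecules give a reaction energy in electronic energy between the separate, relaxed molecules of the two sides at ωB97M-V/def2-TZVP//B3LYP-D3(BJ)/def2-SVP in the gas phase that comes to -55.9 kcal/mol. Concerning the overall energy change, the blind forecast of -45.0 kcal/mol for the reaction energy in electronic energy between the separate, relaxed molecules of the two sides at ωB97M-V/def2-TZVP//B3LYP-D3(BJ)/def2-SVP in the gas phase came out 10.9 kcal/mol too high.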